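In `[H]/N=[CH:9]\[C:1](=C)/[CH:6]=[N:7]/C>>[H]/N=[CH:9]\[N:7](C)[CH:6]=[C:1]=C`, C9-N7 forms and C1-C9 breaks. C1-C6 rises to a double bond and C6-N7 drops to a single bond. Read off the drawn structures, the carbon C9, with its doubly bonded nitrogen, leaves C1 and ends on N7, which keeps its methyl group, while C1 ends with double bonds to both of its neighbours. At the saddle point the reacting atoms C1, C6, N7 and C9 form a ring of four atoms.

That saddle point and the minima on both sides were optimised at B3LYP-D3(BJ)/def2-SVP, and every other level in this discussion is a single point on those geometries. Two questions stand open. How high is the saddle point above the reactant end of the path, and how far does that number differ from level to level? And what separates the two ends of the path in energy?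

The level is B3LYP-D3(BJ)/def2-SVP in the gas phase and the energies are given in electronic energy, unless something else is named; a barrier is counted from the minimum at the reactant end of the path. At the geometry's own level, the calculation finds a 63.0 kcal/mol barrier in electronic energy above the minimum at the reactant end of the path at B3LYP-D3(BJ)/def2-SVP in the gas phase. The step carries a reaction energy of 12.8 kcal/mol in electronic energy between the minima at the two ends of the path at B3LYP-D3(BJ)/def2-SVP in the gas phase.

The next single point takes away the dispersion term and keeps the basis set. It yields a 63.2 kcal/mol barrier in electronic energy above the minimum at the reactant end of the path at B3LYP/def2-SVP//B3LYP-D3(BJ)/def2-SVP in the gas phase. For the two ends of the path, the same single points give a reaction energy of 12.8 kcal/mol in electronic energy between the minima at the two ends of the path at B3LYP/def2-SVP//B3LYP-D3(BJ)/def2-SVP in the gas phase. At B3LYP-D3(BJ)/def2-SVP, in electronic energy, the D3(BJ) dispersion term moves the barrier, counted from the minimum at the reactant end of the path, by 0.3 kcal/mol, which counts as about the same.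

The last level replaces both the functional and the basis set. Its single points give a 65.6 kcal/mol barrier in electronic energy above the minimum at the reactant end of the path at ωB97M-V/def2-TZVP//B3LYP-D3(BJ)/def2-SVP in the gas phase. Between the two ends of the path stands a reaction energy of 13.9 kcal/mol in electronic energy between the minima at the two ends of the path at ωB97M-V/def2-TZVP//B3LYP-D3(BJ)/def2-SVP in the gas phase. In electronic energy in the gas phase, the change from B3LYP-D3(BJ)/def2-SVP to ωB97M-V/def2-TZVP//B3LYP-D3(BJ)/def2-SVP raises the barrier, counted from the minimum at the reactant end of the path, by 2.6 kcal/mol.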